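Look at the two reactants as drawn, `C[NH:7]C` and `N#[C:4][CH:2](N)N`, and see what sits on the reacting atoms. N7 carries two methyl groups and the hydrogen H7. C2 carries two amino groups, one hydrogen of its own, and the cyano carbon C4, which is triply bonded to its nitrogen. In the products, `N[CH2:2]N` and `C[N:7](C)[C:4]#N`, the cyano group stands on N7 and the former H7 stands on C2.

Which bonds have to change? C2-H7 forms and C4-N7 forms; N7-H7 breaks and C2-C4 breaks. The four reacting atoms make a ring of four atoms at the transition state.

What would you say with only the drawings before you? The forecaster reasoned that the two amino groups on C2 would stabilise cationic character growing on that carbon as the bond to C4 lengthens. It thought the cyano fragment should be a good leaving group, so that C2-C4 could stretch a long distance while the other bonds have changed little. The forecaster judged the hydrogen shift from nitrogen to carbon in such a ring to be geometrically awkward, so C2-H7 was expected to be still clearly longer than a finished bond. It therefore expected the carbon-carbon cleavage to be further along than the new bond to hydrogen. For the barrier, the forecaster argued that a four-centre exchange should be costly with no solvent to help, and that the amino groups would take something off that cost.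

Bond orders (Wiberg, IAO basis) and IAO charges are ours, at B3LYP-D3(BJ)/def2-SVP on the geometries of the RGD1 data set. The saddle point and the energies are that set's own: electronic energies at B3LYP-D3/TZVP in the gas phase, each side as the set optimised it, each molecule on its own. The set assigned the saddle point to this reaction with a trained classifier, and it reports no path followed from it at a DFT level.

How long are the four bonds in the ring? The optimised saddle point has 1.60 Å for C2-H7 and 1.46 Å for C4-N7 and 1.21 Å for N7-H7 and 2.19 Å for C2-C4 at the transition state. On the hydrogen's new bond, the forecast of 1.45 Å for C2-H7 was 0.15 Å too short, which counts as a hit. For the carbon-carbon distance, the forecast of 2.15 Å for C2-C4 was 0.04 Å too short, which counts as a hit.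

How far has each bond come? Take the bond orders of the cyano group's two partners: C4-N7 has made 76% of its change in bond order, and C2-C4 has made 70% of its change in bond order. The guess that the other bonds would have changed little while C2-C4 stretched does not hold for C4-N7. On the hydrogen's side of the ring, N7-H7 has made 45% of its change in bond order. The forecast that C2-C4 would be further along than C2-H7 at the transition state holds: C2-C4 is further along than C2-H7 at the transition state; by the shares of their change, 70% for C2-C4 and 28% for C2-H7. You can set the new bond to nitrogen against the hydrogen's as well: at the transition state, C4-N7 is further along than C2-H7. And where does the saddle point stand between the two sides? Here the four forming and breaking bonds have made 55% of their change in bond order on average at the transition state, and this is a central transition state.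

Now you may ask how high it lies. The calculation gives a barrier of 79.9 kcal/mol above the separate reactants. The blind forecast of 40.0 kcal/mol for the barrier was 39.9 kcal/mol too low. How do the two sides compare? Between them stands a reaction energy that comes to -0.2 kcal/mol. The way back has an 80.2 kcal/mol reverse barrier above the separate products.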